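`C/[CH:8]=[CH:7]/[CH:3]=[CH2:1].O=C1C=C(F)C(=O)[CH:9]=[CH:2]1>>C[C@H:8]1[CH:7]=[CH:3][CH2:1][C@H:2]2C(=O)C=C(F)C(=O)[C@@H:9]12`

`FC(F)(F)/[CH:8]=[CH:7]/[CH:3]=[CH2:1].O=C1C=C(F)C(=O)[CH:9]=[CH:2]1>>O=C1C=C(F)C(=O)[C@@H:9]2[C@H:8](C(F)(F)F)[CH:7]=[CH:3][CH2:1][C@H:2]12`

Read from left to right, both reactions drawn here are of one class: each is a Diels-Alder reaction.

The single change between the two structures lies in the diene: the methyl member carries a methyl group on C8, and the trifluoromethyl member carries a trifluoromethyl group on that atom. Each diene is a chain of four carbons in the order C1, C3, C7, C8, with a double bond at each end of the chain; C1 is a methylene end that bears no group. The dienophile is one molecule in both members, a fluorinated para-benzoquinone: a six-membered ring with two carbonyl groups and two ring double bonds. C2 and C9 share the ring double bond that carries no fluorine, and each of them is bonded to a carbonyl carbon. In both reactions two bonds form, C1-C2 and C8-C9, and no bond breaks. C1-C3, C7-C8 and C2-C9 each drop to a single bond. C3-C7 rises to a double bond. The changed group thus stands directly on a reacting atom, a diene terminus that forms a new bond. Each product has two fused six-membered rings. The new ring runs through C1, C2, C9, C8, C7 and C3, and it shares C2 and C9 with the original ring, which keeps both carbonyl groups, the fluorine and its remaining double bond. C2, C8 and C9 are stereocentres as drawn.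

At 1.0 kcal/mol or less a gap counts as too close to call; both levels use one set of geometries, optimised at B3LYP-D3(BJ)/def2-SVP; the zero of both barriers is the separated molecules; every barrier below is an electronic energy in the gas phase.

The methyl member comes to a barrier of 10.2 kcal/mol at M06-2X/def2-TZVP, the trifluoromethyl member to one of 15.4 kcal/mol: the two lie 5.2 kcal/mol apart, and the methyl member has the lower barrier.

At ωB97M-V/def2-TZVP the barrier is 10.8 kcal/mol for the methyl member and 15.9 kcal/mol for the trifluoromethyl member; between the two lies a gap of 5.1 kcal/mol, the methyl member being the lower.

From M06-2X/def2-TZVP to ωB97M-V/def2-TZVP the methyl member's barrier moves by +0.6 kcal/mol and the trifluoromethyl member's by +0.5 kcal/mol; the gap, the trifluoromethyl member's barrier less the methyl member's, goes from +5.2 kcal/mol to +5.1 kcal/mol: a move of 0.1 kcal/mol.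

With 3,577 pairs of 3,821 reactions of this class counted, the sizes of the moves have these medians: 0.8 kcal/mol for a barrier, 0.2 kcal/mol for a gap; for eight of ten gaps the move is 0.3 kcal/mol or less; counted over the 1,957 pairs whose gap is called at M06-2X/def2-TZVP: the same order at ωB97M-V/def2-TZVP in 1,832, the other order in none, too close to call in 125; this pair is among those counted.

For a further pair of this class, the gap at M06-2X/def2-TZVP carries over to ωB97M-V/def2-TZVP as it is, within 0.3 kcal/mol in eight cases of ten; against a gap's 0.2 kcal/mol, a barrier's own median move is 0.8 kcal/mol: twice as much or more; these numbers are on the change of level alone, not on how true either level is.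

The gap of this pair moves by 0.1 kcal/mol, which lies within the 0.3 kcal/mol that covers eight cases of ten; the order of the two holds, with the methyl member the lower at M06-2X/def2-TZVP as at ωB97M-V/def2-TZVP.

How often such an estimate holds was counted on some computed cases of the class; for further cases it may hold less often.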